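On seeing `CC[N-:2]/[N+:6](C)=[N:8]/C.C/[CH:9]=[CH:7]\C>>CC[N:2]1[N:6](C)[N:8](C)[C@@H:9](C)[C@H:7]1C`, the forecaster thought that a nitrogen-rich dipole of this kind should be quite reactive.

As drawn, from left to right, this step is a 1,3-dipolar cycloaddition of an azimine to an alkene.

Partner A is `CC[N-:2]/[N+:6](C)=[N:8]/C`, which bears N2, N6 and N8, and partner B is `C/[CH:9]=[CH:7]\C`, which bears C7 and C9. Reading the drawing: N2 bears the ethyl group and a formal negative charge. N6 is bonded to both N2 and N8, and it bears a methyl group and a formal positive charge. N8 bears the other methyl group on the nitrogen chain and is double-bonded to N6. In partner B, C7 and C9 are double-bonded to each other, and each carries one methyl group. Two bonds form, N8-C9 and N2-C7, and the product is a five-membered ring of N2, N6, N8, C9 and C7. N8-N6 drops to a single bond, and C9-C7 drops to a single bond.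

The forecaster pictured partner A accepting electron density at N8 and donating it from N2. It expected N8-C9 to be somewhat shorter than N2-C7 at the transition state. The forecaster reasoned that a strongly exothermic addition would have long forming bonds and an early transition state. The forecaster thought the two methyl groups on partner B would add somewhat to the barrier. The forecaster concluded with one figure for the barrier and one for each forming bond.

Now the calculation. The calculated path is exo, and its transition state has the reacting atoms in a ring of five atoms. The saddle point has a single imaginary frequency of 413i cm-1.

Start with the geometry of the new bonds. The optimised structure has N8-C9 measuring 2.10 Å at the transition state. The forecast of 2.15 Å for N8-C9 is 0.05 Å longer than the calculated value and counts as a hit. Across the ring sits N2-C7 measuring 2.19 Å. The forecast of 2.28 Å for N2-C7 is 0.09 Å longer than the calculated value and counts as a hit. For scale, the finished ring has N8-C9 measuring 1.47 Å at the product end of the path and N2-C7 measuring 1.49 Å.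

A definition for my later self: by bond order is meant the Wiberg bond order in the IAO basis, by charge the IAO charge, at B3LYP-D3(BJ)/def2-SVP. The new bonds show N8-C9 with a bond order of 0.41 at the transition state and N2-C7 with a bond order of 0.38. Inside the partners the computed structure has N8-N6 with a bond order of 1.25, N2-N6 with a bond order of 1.27 and C9-C7 with a bond order of 1.45. On average the two forming bonds stand at 40% of their change in bond order. The blind forecast that the transition state would be early does not hold: the transition state is central.

Then the shape of the path. Along the path the bonds change in one stage. N8-C9 and N2-C7 are about equally far along at the transition state, with a synchronicity of 0.98 at the transition state. N8-C9 makes up 46% of the stretching of the two forming bonds in the imaginary mode, and N2-C7 makes up 54% of the stretching of the two forming bonds in the imaginary mode.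

Energies next. The convention for these notes: unless something else is named, barriers are counted from the complex of the two partners and given in electronic energy, in the gas phase, at ωB97M-V/def2-TZVP//B3LYP-D3(BJ)/def2-SVP. Orbitals, for the record: partner A has the HOMO of partner A at -5.6 eV at B3LYP-D3(BJ)/def2-SVP and the LUMO of partner A at -0.6 eV at B3LYP-D3(BJ)/def2-SVP. Partner B has the HOMO of partner B at -6.6 eV at B3LYP-D3(BJ)/def2-SVP and the LUMO of partner B at 0.7 eV at B3LYP-D3(BJ)/def2-SVP. The gap from the HOMO of partner B to the LUMO of partner A at B3LYP-D3(BJ)/def2-SVP, 6.0 eV, is smaller than the gap from the HOMO of partner A to the LUMO of partner B at B3LYP-D3(BJ)/def2-SVP, 6.3 eV.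

Distortion comes next: the step demands 20.7 kcal/mol of electronic energy to distort partner A into its transition-state shape at B3LYP-D3(BJ)/def2-SVP in the gas phase. Partner B needs 11.6 kcal/mol of electronic energy to distort partner B into its transition-state shape at B3LYP-D3(BJ)/def2-SVP in the gas phase. Against these two costs stands an electronic interaction energy of -17.0 kcal/mol between the two distorted partners at the transition state at B3LYP-D3(BJ)/def2-SVP in the gas phase.

The step as a whole comes to a -27.7 kcal/mol reaction energy between the minima at the two ends of the path, in electronic energy at ωB97M-V/def2-TZVP//B3LYP-D3(BJ)/def2-SVP in the gas phase. From the separated molecules the calculation has a barrier that comes to 15.4 kcal/mol above the separated molecules, in electronic energy at B3LYP-D3(BJ)/def2-SVP in the gas phase. Last comes the climb from the complex, with a barrier that comes to 24.0 kcal/mol above the complex of the two partners, in electronic energy at ωB97M-V/def2-TZVP//B3LYP-D3(BJ)/def2-SVP in the gas phase. The blind forecast of 15.0 kcal/mol for the barrier in electronic energy above the complex of the two partners at ωB97M-V/def2-TZVP//B3LYP-D3(BJ)/def2-SVP in the gas phase lies 9.0 kcal/mol under the calculated value.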